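`C/[CH:3]=[CH:5]/[CH:8]=[CH:7]/CO.FC(F)[CH:2]=[O:6]`

Start with what sits where. One partner is an open chain of four linked alkene carbons, C3, C5, C8 and C7, with a methyl group on C3 and a hydroxymethyl group on C7. The other is an aldehyde whose carbon, C2, carries a difluoromethyl group, and whose oxygen is O6. Each of the reacting end atoms on carbon therefore carries a group of its own. Drawn out, the step is `C/[CH:3]=[CH:5]/[CH:8]=[CH:7]/CO.FC(F)[CH:2]=[O:6]>>C[C@H:3]1[CH:5]=[CH:8][C@@H:7](CO)[O:6][C@H:2]1C(F)F`.

As drawn, from left to right, this step is a hetero-Diels-Alder reaction of a diene with a heterodienophile.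

The product tells which bonds have to change. C3-C2 and C7-O6 form, and a six-membered ring closes with O6 in it. C5-C8 rises to a double bond, while C3-C5, C8-C7 and C2-O6 each drop to a single bond. At the saddle point the reacting atoms form a ring of six, and the arrangement is endo.

The saddle point and the minima on both sides were optimised at B3LYP-D3(BJ)/def2-SVP in the gas phase. Every other level here is a single point on those geometries. What does each level do to the barrier for this step? How high is the barrier at each one? And what energy does each level give for the whole reaction?

Unless something else is named, an energy here is an electronic energy at B3LYP-D3(BJ)/def2-SVP in the gas phase and a barrier is counted from the separated molecules.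

Take the levels by the family of their names, one basis set after another inside each family. To begin, going from B3LYP-D3(BJ)/def2-SVP to B3LYP/6-31G(d)//B3LYP-D3(BJ)/def2-SVP, in electronic energy in the gas phase, raises the barrier, counted from the separated molecules, by 8.7 kcal/mol (this shift includes the effect of dropping the dispersion correction). Staying in that family, going from B3LYP-D3(BJ)/def2-SVP to B3LYP-D3(BJ)/def2-TZVP//B3LYP-D3(BJ)/def2-SVP, in electronic energy in the gas phase, raises the barrier, counted from the separated molecules, by 5.4 kcal/mol. The next family opens like this: going from B3LYP-D3(BJ)/def2-SVP to PBE0-D3(BJ)/def2-SVP//B3LYP-D3(BJ)/def2-SVP, in electronic energy in the gas phase, lowers the barrier, counted from the separated molecules, by 1.8 kcal/mol. Its second basis set comes next, and going from B3LYP-D3(BJ)/def2-SVP to PBE0-D3(BJ)/def2-TZVP//B3LYP-D3(BJ)/def2-SVP, in electronic energy in the gas phase, raises the barrier, counted from the separated molecules, by 2.6 kcal/mol. Finally, going from B3LYP-D3(BJ)/def2-SVP to ωB97X-D/6-311+G(d,p)//B3LYP-D3(BJ)/def2-SVP, in electronic energy in the gas phase, raises the barrier, counted from the separated molecules, by 6.2 kcal/mol.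

Now the barriers themselves, in that order of levels. For the step as drawn, the barrier in electronic energy above the separated molecules in the gas phase, always with the saddle point and the minima on both sides as optimised at B3LYP-D3(BJ)/def2-SVP, comes to 8.7 kcal/mol at B3LYP-D3(BJ)/def2-SVP, 17.4 kcal/mol at B3LYP/6-31G(d), 14.1 kcal/mol at B3LYP-D3(BJ)/def2-TZVP, 6.9 kcal/mol at PBE0-D3(BJ)/def2-SVP, 11.3 kcal/mol at PBE0-D3(BJ)/def2-TZVP and 14.9 kcal/mol at ωB97X-D/6-311+G(d,p).

Now the reaction energies, for the change from the two partners to the ring. The geometry's own level opens with a -34.3 kcal/mol reaction energy at B3LYP-D3(BJ)/def2-SVP in the gas phase, in electronic energy, between the separate, relaxed molecules of the two sides. Beside it stands a -25.9 kcal/mol reaction energy at B3LYP/6-31G(d)//B3LYP-D3(BJ)/def2-SVP in the gas phase, in electronic energy, between the separate, relaxed molecules of the two sides. The next single point returns a -26.2 kcal/mol reaction energy at B3LYP-D3(BJ)/def2-TZVP//B3LYP-D3(BJ)/def2-SVP in the gas phase, in electronic energy, between the separate, relaxed molecules of the two sides. Then comes a -42.5 kcal/mol reaction energy at PBE0-D3(BJ)/def2-SVP//B3LYP-D3(BJ)/def2-SVP in the gas phase, in electronic energy, between the separate, relaxed molecules of the two sides. Another single point brings a -36.1 kcal/mol reaction energy at PBE0-D3(BJ)/def2-TZVP//B3LYP-D3(BJ)/def2-SVP in the gas phase, in electronic energy, between the separate, relaxed molecules of the two sides. The final one ends on a -34.6 kcal/mol reaction energy at ωB97X-D/6-311+G(d,p)//B3LYP-D3(BJ)/def2-SVP in the gas phase, in electronic energy, between the separate, relaxed molecules of the two sides.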